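In `COC(=O)C[C:9]#[N+:6][S-:7].CC(=O)O[CH:1]=[CH2:8]>>COC(=O)C[C:9]1=[N:6][S:7][C@H:1](OC(C)=O)[CH2:8]1` the bonds to be made are C9-C8 and S7-C1. Reading the two sides atom by atom, C8-C1 drops to a single bond, and C9-N6 is drawn triple on the left and double on the right. C9 is the nitrile carbon of `COC(=O)C[C:9]#[N+:6][S-:7]`; it carries the methylene group that leads to the methyl ester, and S7 is the terminal atom of the chain C9, N6, S7. The partner `[CH2:8]=[CH:1]OC(C)=O` brings C1, which bears the acetoxy group, and the methylene end C8. With both new bonds in place, C9, N6, S7, C1 and C8 make up a five-membered ring.

The step drawn here, read from left to right, is a 1,3-dipolar cycloaddition of a nitrile sulfide to an alkene.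

At which level was the geometry of this step found? The saddle point and the minima on both sides were optimised at B3LYP-D3(BJ)/def2-SVP, in the gas phase. Every other level in this account is a single point on those structures. Two questions stay open: how high is the saddle point, and how far does that height differ from one level to the next?

How high is it at the geometry's own level? Energies are given in electronic energy at B3LYP-D3(BJ)/def2-SVP in the gas phase, unless something else is named, and a barrier is counted from the separated molecules. The calculation finds a 0.9 kcal/mol barrier in electronic energy above the separated molecules at B3LYP-D3(BJ)/def2-SVP in the gas phase. The step as a whole comes with a reaction energy in electronic energy between the separate, relaxed molecules of the two sides at B3LYP-D3(BJ)/def2-SVP in the gas phase that comes to -49.2 kcal/mol.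

And how high is the saddle point once the two molecules have met? Here the climb is an 11.2 kcal/mol barrier in electronic energy above the complex of the two partners at B3LYP-D3(BJ)/def2-SVP in the gas phase. Counted from the complex of the two partners the barrier in electronic energy at B3LYP-D3(BJ)/def2-SVP in the gas phase is 10.3 kcal/mol higher than counted from the separated molecules. Keep basis-set superposition in mind: with a double-zeta basis, partners that sit close use each other's basis functions, so the complex and the saddle point both come out a few kcal/mol too low relative to the separated molecules.

Now the same structures go to the other levels. What does each give for the barrier and for the reaction energy?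

The single point at the first of these levels gives an 8.2 kcal/mol barrier in electronic energy above the separated molecules at M06-2X/def2-TZVP//B3LYP-D3(BJ)/def2-SVP in the gas phase. For the step as a whole, it gives a reaction energy in electronic energy between the separate, relaxed molecules of the two sides at M06-2X/def2-TZVP//B3LYP-D3(BJ)/def2-SVP in the gas phase that comes to -49.7 kcal/mol. In electronic energy in the gas phase, the change from B3LYP-D3(BJ)/def2-SVP to M06-2X/def2-TZVP//B3LYP-D3(BJ)/def2-SVP raises the barrier, counted from the separated molecules, by 7.3 kcal/mol.

And the remaining level, on those same structures? The calculation arrives at a 5.1 kcal/mol barrier in electronic energy above the separated molecules at PBE0-D3(BJ)/def2-TZVP//B3LYP-D3(BJ)/def2-SVP in the gas phase. The same single point carries a reaction energy in electronic energy between the separate, relaxed molecules of the two sides at PBE0-D3(BJ)/def2-TZVP//B3LYP-D3(BJ)/def2-SVP in the gas phase that comes to -54.7 kcal/mol. In electronic energy in the gas phase, the change from B3LYP-D3(BJ)/def2-SVP to PBE0-D3(BJ)/def2-TZVP//B3LYP-D3(BJ)/def2-SVP raises the barrier, counted from the separated molecules, by 4.2 kcal/mol.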